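The allyl sulfinate `O=[S@@:5](c1ccco1)[O:4][CH2:7][CH:1]=[CH2:9]` has S5 bonded to a furan ring, to an unlabelled oxygen through a double bond, and to O4 through a single bond. The ring carbon bonded to S5 stands next to the furan oxygen. O4 carries the allyl group at its methylene carbon C7; C7 joins C1, which bears one hydrogen and a double bond to the terminal methylene carbon C9. The other side of the step is the allyl sulfone `O=[S@:5](c1ccco1)([CH2:9][CH:1]=[CH2:7])=[O:4]`. As drawn, from left to right, this step is a [2,3] rearrangement of an allyl sulfinate to an allyl sulfone.

Which bonds are new on the product side, and which are gone? C9-S5 forms, a new bond between sulfur and the terminal carbon of the allyl group. C7-O4 breaks, and O4 is left bonded to sulfur alone. O4-S5 rises to a double bond. In the allyl group, C9-C1 drops to a single bond and C1-C7 rises to a double bond.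

What sits at sulfur on the product side? S5 carries the furan ring, two doubly bonded oxygens, one of them O4, and the methylene carbon C9. C9 joins C1, and C7 is now the terminal methylene carbon.

Reaction energies are differences between the reactant and the product, each at its lowest located minimum; the two levels differ in how the energy is computed, not in the structures: the geometries are those of B3LYP-D3(BJ)/def2-SVP; the energies are electronic, in the gas phase. From B3LYP-D3(BJ)/def2-SVP to B3LYP-D3(BJ)/def2-TZVP this step's reaction energy goes from 4.4 kcal/mol to -10.0 kcal/mol; the shift is -14.4 kcal/mol; the reaction energy's sign turns between the two levels. In this class, with 97 steps counted, the same change of level shifts the reaction energy by -14.5 kcal/mol in the median, by -15.4 kcal/mol to -13.2 kcal/mol in eight of ten; this step is among those counted and lies inside that span. On a further step of the class, the reaction energy at B3LYP-D3(BJ)/def2-TZVP is estimated as the one at B3LYP-D3(BJ)/def2-SVP less 14.5 kcal/mol, give or take 1.3 kcal/mol (how far that span reaches from its median); such a margin covers the move from one level to the other and says nothing of the error left at the second. For this step the rule yields 4.4 kcal/mol less 14.5 kcal/mol, that is -10.1 kcal/mol, where B3LYP-D3(BJ)/def2-TZVP gives -10.0 kcal/mol, 0.1 kcal/mol away, inside the margin.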